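`C[N-:3][N+:6]#[C:4]C(F)(F)F.CCOC(=O)[C:2]#[CH:7]`

Read as drawn, the two molecules carry their groups right at the atoms that are to react: a methyl group on N3, a trifluoromethyl group on C4, an ester group on C2 and a hydrogen on C7. N6 stands between N3 and C4 and bears no group. The reaction as drawn is `C[N-:3][N+:6]#[C:4]C(F)(F)F.CCOC(=O)[C:2]#[CH:7]>>CCOC(=O)[c:2]1[c:4](C(F)(F)F)[n:6][n:3](C)[cH:7]1`. As drawn, from left to right, this step is a 1,3-dipolar cycloaddition of a nitrile imine to an alkyne. Partner A is `C[N-:3][N+:6]#[C:4]C(F)(F)F`, which bears N3, C4 and N6, and partner B is `[CH:7]#[C:2]C(=O)OCC`, which bears C2 and C7.

Two bonds form, C4-C2 and N3-C7. In the product, C2, C4, N6, N3 and C7 make up one ring of five atoms, with the trifluoromethyl group and the ester group on neighbouring ring carbons. C4-C2 joins two carbons that each bear a group, whereas N3-C7 joins a nitrogen bearing a methyl group to a carbon bearing a hydrogen.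

From these structures, the forecaster reasoned that the trifluoromethyl group would lower the orbitals of the dipole. The forecaster concluded that the main interaction would pair the electron-rich N3 end with the electron-poor alkyne. The ester should make C7 the more electrophilic alkyne carbon, and C7 should also be the more open one. The forecaster thought that the trifluoromethyl group and the ester would press on each other and hold C4-C2 back. The forecaster expected N3-C7 to be clearly shorter and further along than C4-C2 at the transition state. For the height of the step, the forecaster reasoned that the dipole would be reactive and the alkyne activated, and that an entropic penalty would add to the electronic barrier.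

The optimised transition state has 2.40 Å for C4-C2 and 2.34 Å for N3-C7 at the transition state. The forecast of 2.40 Å for C4-C2 is exactly the calculated value and counts as a hit. For the other forming bond, the forecast of 2.15 Å for N3-C7 is 0.19 Å shorter than the calculated value.

How far has each bond come at this point? Here bond orders are Wiberg bond orders in the IAO basis and charges are IAO charges, at B3LYP-D3(BJ)/def2-SVP. The bond order of C4-C2 at the transition state, 0.19, and that of N3-C7, 0.21, are about the same. In terms of progress, C4-C2 has made 15% of its change in bond order at the transition state, and N3-C7 has made 16% of its change in bond order. On the relative progress of the two bonds, the blind forecast that N3-C7 would be further along than C4-C2 at the transition state does not hold: at the transition state, N3-C7 and C4-C2 are about equally far along. Along the path C4-C2 and N3-C7 change together, and the structure has a synchronicity of 0.95 at the transition state. Within the partners, the calculation shows an N6-N3 bond order of 1.53 at the transition state, a C4-N6 bond order of 2.05 and a C2-C7 bond order of 2.61. This is an early transition state.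

Which partner gives up electrons at this point? Partner A has given up 0.07 e of charge at the transition state, and partner B has taken up 0.07 e of charge at the transition state.

For the energies, the level is PBE0-D3(BJ)/def2-TZVP//B3LYP-D3(BJ)/def2-SVP in the gas phase and the energies are given in free energy (low modes after Grimme, 1 M), unless something else is named; a barrier is counted from the separated molecules. What does it cost to bend each partner into shape? The electronic distortion energy of partner A at B3LYP-D3(BJ)/def2-SVP in the gas phase, 9.3 kcal/mol, is larger than that of partner B, 4.3 kcal/mol. Against this stands an electronic interaction energy of -12.8 kcal/mol between the two distorted partners at the transition state at B3LYP-D3(BJ)/def2-SVP in the gas phase.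

For the step as a whole, the calculation gives a barrier in free energy (low modes after Grimme, 1 M) above the separated molecules at PBE0-D3(BJ)/def2-TZVP//B3LYP-D3(BJ)/def2-SVP in the gas phase that comes to 16.5 kcal/mol. The blind forecast of 15.0 kcal/mol for the barrier in free energy (low modes after Grimme, 1 M) above the separated molecules at PBE0-D3(BJ)/def2-TZVP//B3LYP-D3(BJ)/def2-SVP in the gas phase lies 1.5 kcal/mol under the calculated value and counts as a hit. The step ends with a reaction energy of -106.7 kcal/mol in free energy (low modes after Grimme, 1 M) between the separate, relaxed molecules of the two sides at PBE0-D3(BJ)/def2-TZVP//B3LYP-D3(BJ)/def2-SVP in the gas phase.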